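On seeing `C[C:4]1=[C:8](C#N)[C@H:11]2[C:10](C#N)=[CH:7][C@@H:3]1[CH2:9][CH2:5]2>>C[c:4]1[cH:3][cH:7][c:10](C#N)[cH:11][c:8]1C#N.[CH2:5]=[CH2:9]`, the forecaster thought of a bridged bicycle that would shed its two-carbon bridge and leave an arene.

As drawn, from left to right, this step is a retro-Diels-Alder loss of an alkene from a bicyclooctadiene to an arene.

Reading the drawing first: the six-membered ring runs through C3, C4, C8, C11, C10 and C7. A methyl group sits on C4, and cyano groups sit on C8 and C10. C7-C10 and C8-C4 are drawn double. C3 and C11 are the bridgeheads, each with one hydrogen, and the bridge of C5 and C9 hangs on them. C3-C9 and C11-C5 are the two bonds that break, and C5-C9 rises to a double bond in the departing alkene. In the product ring, the methyl group and both cyano groups stay where they were, while C3, C7 and C11 each keep their hydrogen.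

The forecaster assumed one concerted event in which both bridge bonds would break. It reasoned that part of the arene's stabilization would already be present at the transition state, and that this would bring the barrier below the parent case. The forecaster thought the cyano groups would stabilize the transition state slightly. In the forecaster's view the bicycle would have no other easy path. From these points the forecaster inferred a figure for the barrier. The forecaster reasoned that the bare bridgeheads would make the two bonds nearly equal in length. It thought C3-C9, on the side of the methyl group, would be slightly the longer of the pair. It expected both bonds to be stretched at the transition state and still not fully broken. The forecaster reasoned that the pull of the forming arene would place the transition state central on the path.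

Now to the calculation. For the energies, the level is ωB97M-V/def2-TZVP//B3LYP-D3(BJ)/def2-SVP in the gas phase, the energies are given in electronic energy and a barrier is counted from the minimum at the reactant end of the path, unless something else is named. The step costs a barrier of 37.5 kcal/mol at ωB97M-V/def2-TZVP//B3LYP-D3(BJ)/def2-SVP in the gas phase, in electronic energy, above the minimum at the reactant end of the path. The blind forecast of 34.0 kcal/mol for the barrier in electronic energy above the minimum at the reactant end of the path at ωB97M-V/def2-TZVP//B3LYP-D3(BJ)/def2-SVP in the gas phase turned out 3.5 kcal/mol too low. The step's energy balance is a 4.4 kcal/mol reaction energy at ωB97M-V/def2-TZVP//B3LYP-D3(BJ)/def2-SVP in the gas phase, in electronic energy, between the minima at the two ends of the path. The path runs in one stage.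

A note for the electronic side of things: the bond orders are of Wiberg's kind, in the IAO basis and the charges are IAO charges, at B3LYP-D3(BJ)/def2-SVP.

On to the geometry. The bridge bonds start from C3-C9 at 1.57 Å at the reactant end of the path and C11-C5 at 1.57 Å. The optimised structure has C3-C9 at 2.18 Å at the transition state. The forecast of 2.22 Å for C3-C9 turned out 0.04 Å too long, which counts as a hit. Across the bridge, the same structure has C11-C5 at 2.08 Å. The forecast of 2.18 Å for C11-C5 turned out 0.10 Å too long, which counts as a hit. Side by side, C11-C5 at the transition state, 2.08 Å, is shorter than C3-C9, 2.18 Å. The saddle point has a single imaginary frequency of 533i cm-1. C3-C9 makes up 43% of the stretching of the two breaking bonds in the imaginary mode, and C11-C5 makes up 57% of the stretching of the two breaking bonds in the imaginary mode.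

The charges come next, atom by atom. One bridgehead has a charge of -0.12 e on C3 at the reactant end of the path and a charge of -0.11 e on C3 at the transition state. The other bridgehead has a charge of -0.10 e on C11 at the reactant end of the path and a charge of -0.08 e on C11 at the transition state. One bridge carbon has a charge of -0.23 e on C5 at the reactant end of the path and a charge of -0.27 e on C5 at the transition state. The other bridge carbon has a charge of -0.23 e on C9 at the reactant end of the path and a charge of -0.26 e on C9 at the transition state.

Now the bonding. In the ring, the bonds drawn double carry a bond order of 1.54 for C7-C10 and a bond order of 1.52 for C8-C4. The ring bonds at C3 carry a bond order of 1.25 for C3-C7 and a bond order of 1.20 for C3-C4. Those at C11 carry a bond order of 1.17 for C10-C11 and a bond order of 1.16 for C11-C8. The bond between the two methylene ends has a bond order of 1.45 for C5-C9. The bridge bonds themselves carry a bond order of 0.42 for C3-C9 and a bond order of 0.48 for C11-C5. C3-C9 has covered 56% of the way to its product bond order, and C11-C5 has covered 50% of the way to its product bond order. On average the two breaking bonds stand at 53% of their change in bond order. The blind forecast that the transition state would be central holds: the transition state is central.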